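Student: Given only the drawn structures of `C=[C:4]([C:8](N)=[O:1])[N:3](N)N>>C=[C:4]1[O:1][C:8]1(N)[N:3](N)N`, what would one forecast for the saddle point and the barrier, and how far off does that forecast come out?

Tutor: A forecaster who saw nothing but the structures thought of a shift of a nitrogen from one carbon to its neighbour, joined to a ring closure by the carbonyl oxygen. Let me set out what the drawing itself says, and then go on with that reasoning.

In the reactant `C=[C:4]([C:8](N)=[O:1])[N:3](N)N` the atom C4 carries a methylene group, the nitrogen N3 and the amide carbon C8. N3 bears two amino groups, and C8 bears an amino group and the oxygen O1. In the product `C=[C:4]1[O:1][C:8]1(N)[N:3](N)N` the atoms C4, O1 and C8 make a ring of three atoms, and N3 stands on C8. Between the two pictures N3-C8 forms, C4-O1 forms and N3-C4 breaks. The reacting atoms N3, C4, C8 and O1 make a ring of four atoms at the saddle point.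

Now the forecast. The forecaster reasoned that the reactant would give up the conjugation of its amide, its alkene and its nitrogen on the double bond. It reasoned that the product, a small ring with a double bond outside it, should be a species high in energy. The forecaster concluded that the transition state should look like the product, so it expected a late geometry. For the two new bonds it expected distances that were stretched beyond those of finished bonds. The forecaster thought that the oxygen would close the tighter of the two, since it judged the oxygen to be the smaller atom and to be tied to C8 from the beginning. For the barrier it expected a very high value, because the shift should destroy conjugation while building a small ring.

Next to this I put the saddle point as the calculation gives it, which has lengths of 1.56 Å for N3-C8 and 2.26 Å for C4-O1 and 2.15 Å for N3-C4 at the transition state. A word on terms: by bond order is meant the Wiberg bond order in the IAO basis, by charge the IAO charge, at B3LYP-D3(BJ)/def2-SVP on the data set's geometries. On the two new bonds: the bond order of C4-O1 at the transition state, 0.30, is smaller than that of N3-C8, 0.75. As shares of each bond's change, N3-C8 has made 76% of its change in bond order at the transition state, and C4-O1 has made 25% of its change in bond order. For the bond that breaks, N3-C4 has made 69% of its change in bond order. Over all three, the three forming and breaking bonds have made 57% of their change in bond order on average. The calculation also gives C8-O1 with a bond order of 1.27.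

Now the energies, and the convention comes with them: barriers are counted from the reactant as the data set optimised it on its own; unless something else is named they are given in electronic energy, in the gas phase, at B3LYP-D3/TZVP. The RGD1 data set gives the energies, at B3LYP-D3/TZVP; ours, on the set's geometries, are the bond orders and charges, at B3LYP-D3(BJ)/def2-SVP; the set assigned the saddle point to this reaction with a trained classifier, and it reports no path followed from it at a DFT level. For the forward direction the calculation gives a barrier in electronic energy at B3LYP-D3/TZVP in the gas phase (above the reactant as the data set optimised it on its own) that comes to 98.6 kcal/mol. Between the two sides it gives a reaction energy in electronic energy at B3LYP-D3/TZVP in the gas phase (between the molecules of the two sides, each as the data set optimised it on its own) that comes to 44.3 kcal/mol. For the way back there is a reverse barrier in electronic energy at B3LYP-D3/TZVP in the gas phase (above the product as the data set optimised it on its own) that comes to 54.3 kcal/mol.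

That leaves the verdicts, item by item. On the position of the saddle point: the blind forecast that the transition state would be late does not hold: the transition state is central. On the new bond to nitrogen: the blind forecast of 1.85 Å for N3-C8 at the transition state was 0.29 Å too long. On the new bond to oxygen: the forecast of 1.75 Å for C4-O1 was 0.51 Å too short. On the barrier: the blind forecast of 55.0 kcal/mol for the barrier in electronic energy at B3LYP-D3/TZVP in the gas phase (above the reactant as the data set optimised it on its own) was 43.6 kcal/mol too low.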